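`C[O:9][C:7](O)(O)[CH2:5][O:4]N`

The bonds to be made and broken among C5, C7, O4 and O9 can be read from the drawing: `C[O:9][C:7](O)(O)[CH2:5][O:4]N>>C[O:9][CH2:5][C:7](O)(O)[O:4]N`. The bonds that change in this step: two carbon-oxygen bonds form and two carbon-oxygen bonds break; the members of its class, steps that start from one molecule, drawn from two public data sets and recomputed here, share this pattern. The class takes in which changing bonds share an atom and leaves out all else in a structure; in size the members go up to 9 non-hydrogen atoms.

The reactant is an open chain with no ring and no formal charge. Its C7 is a carbon with four single bonds: two go to hydroxyl groups, one to O9, and one to C5. O9 carries a methyl group, and the two make up a methoxy group. C5 is a methylene carbon, with two hydrogens, and its remaining bond runs to O4. O4 in turn is joined to the nitrogen of an amino group, and that nitrogen bears two hydrogens. As drawn, C7 holds three oxygens and C5 holds one. C7-O9 breaks and C5-O4 breaks; C7-O4 forms and C5-O9 forms, in the same step. At the saddle point the reacting atoms form a ring of four atoms. The product `C[O:9][CH2:5][C:7](O)(O)[O:4]N` is new in two bonds: the methoxy group now stands on C5, beside the two hydrogens of that carbon, and the oxygen with the amino group now stands on C7, beside the two hydroxyl groups.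

Counted from the minimum at the reactant end of the path: electronic energies, gas phase, geometries from B3LYP-D3(BJ)/def2-SVP throughout. The barrier of this step: 73.9 kcal/mol at B3LYP-D3(BJ)/def2-SVP; 78.5 kcal/mol at ωB97M-V/def2-TZVP; the move, +4.6 kcal/mol. Eight of ten of the 127 steps of its class computed alike show a move between +0.9 kcal/mol and +5.3 kcal/mol, with a median of +3.4 kcal/mol: this step lies inside that span. In eight of ten or more of these steps the class's median, added to the barrier at B3LYP-D3(BJ)/def2-SVP, gave the barrier at ωB97M-V/def2-TZVP to within 2.5 kcal/mol: on a next step of the class computed alike allow for that much. This step's own barriers, 73.9 kcal/mol at B3LYP-D3(BJ)/def2-SVP and 78.5 kcal/mol at ωB97M-V/def2-TZVP, differ by 4.6 kcal/mol; adding the median gives 77.3 kcal/mol and leaves 1.2 kcal/mol: within the allowance. This step belongs to the 127 steps counted.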